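Notes on this step, starting from the drawing: `C/[N+:7]([O-:1])=[CH:3]/C1CC1.C[C:5](C)=[CH:4][N+](=O)[O-]>>C[N:7]1[O:1][C:5](C)(C)[C@@H:4]([N+](=O)[O-])[C@@H:3]1C1CC1`. In the first molecule C3 carries the cyclopropyl group and a hydrogen and is double-bonded to N7, and N7 carries a methyl group and O1. In the second, C4 carries the nitro group and a hydrogen, and C5 carries two methyl groups. As drawn, C3-C4 and O1-C5 form, while C3-N7 and C4-C5 drop to single bonds. The product holds a five-membered ring.

As drawn, from left to right, this step is a 1,3-dipolar cycloaddition of a nitrone to an alkene.

The forecaster reasoned that the nitro group on C4 would make the alkene the electron-poor partner. It reasoned that the nitrone would be the electron-rich one and that this pairing would be activated. The two methyl groups on C5 should work against that. O1 would have to approach a fully substituted carbon. So the forecaster expected a barrier a little above that of an unhindered pair. For the reaction energy, the forecaster reasoned that trading two pi bonds for two sigma bonds would be strongly downhill. It expected the fully substituted ring carbon, the neighbouring nitro and cyclopropyl groups and the lost conjugation between alkene and nitro group to take back part of that. The forecaster concluded that the step should be clearly exothermic.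

Now the climb itself. The level is ωB97M-V/def2-TZVP//B3LYP-D3(BJ)/def2-SVP in the gas phase, the energies are given in electronic energy and a barrier is counted from the separated molecules, unless something else is named. The calculation finds a barrier of 6.7 kcal/mol at ωB97M-V/def2-TZVP//B3LYP-D3(BJ)/def2-SVP in the gas phase, in electronic energy, above the separated molecules. The blind forecast of 15.0 kcal/mol for the barrier in electronic energy above the separated molecules at ωB97M-V/def2-TZVP//B3LYP-D3(BJ)/def2-SVP in the gas phase was 8.3 kcal/mol too high.

Next, the kinds of energy, one at a time. The first stop on the ladder is a barrier of 8.2 kcal/mol at ωB97M-V/def2-TZVP//B3LYP-D3(BJ)/def2-SVP in the gas phase, in electronic energy with zero-point energy, above the separated molecules. Enthalpy comes out as a barrier of 7.6 kcal/mol at ωB97M-V/def2-TZVP//B3LYP-D3(BJ)/def2-SVP in the gas phase, in enthalpy, above the separated molecules. The free energy of activation is the difference in Gibbs free energy between the transition state and the starting point of the count, the quantity that enters a rate expression. The harmonic treatment gives a barrier of 22.7 kcal/mol at ωB97M-V/def2-TZVP//B3LYP-D3(BJ)/def2-SVP in the gas phase, in free energy (harmonic, 1 atm), above the separated molecules. Handling the low modes differently gives a barrier of 22.7 kcal/mol at ωB97M-V/def2-TZVP//B3LYP-D3(BJ)/def2-SVP in the gas phase, in free energy (low modes after Grimme, 1 atm), above the separated molecules. With the other standard state, that treatment comes to a barrier of 20.9 kcal/mol at ωB97M-V/def2-TZVP//B3LYP-D3(BJ)/def2-SVP in the gas phase, in free energy (low modes after Grimme, 1 M), above the separated molecules. Its harmonic counterpart stands at a barrier of 20.8 kcal/mol at ωB97M-V/def2-TZVP//B3LYP-D3(BJ)/def2-SVP in the gas phase, in free energy (harmonic, 1 M), above the separated molecules.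

Then the question of where the count starts. The two partners also form a complex, and that is a second zero. Counted from the complex of the two partners the barrier in electronic energy at B3LYP-D3(BJ)/def2-SVP in the gas phase is 14.5 kcal/mol higher than counted from the separated molecules. One caution: in a basis of this size each partner borrows the other's basis functions once the two are close, which lowers the complex and the transition state by a few kcal/mol against the separated molecules (basis-set superposition). Now the complex as the starting point. Here the calculation has a barrier of 17.7 kcal/mol at ωB97M-V/def2-TZVP//B3LYP-D3(BJ)/def2-SVP in the gas phase, in electronic energy, above the complex of the two partners. From the same zero, the low-mode treatment gives a barrier of 19.6 kcal/mol at ωB97M-V/def2-TZVP//B3LYP-D3(BJ)/def2-SVP in the gas phase, in free energy (low modes after Grimme, 1 atm), above the complex of the two partners.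

Last, where the step leads. The step carries a -37.9 kcal/mol reaction energy at ωB97M-V/def2-TZVP//B3LYP-D3(BJ)/def2-SVP in the gas phase, in electronic energy, between the separate, relaxed molecules of the two sides. The blind forecast of -27.0 kcal/mol for the reaction energy in electronic energy between the separate, relaxed molecules of the two sides at ωB97M-V/def2-TZVP//B3LYP-D3(BJ)/def2-SVP in the gas phase was 10.9 kcal/mol too high. The path has a -22.2 kcal/mol reaction energy at ωB97M-V/def2-TZVP//B3LYP-D3(BJ)/def2-SVP in the gas phase, in electronic energy, between the minima at the two ends of the path. The path also shows a -13.5 kcal/mol reaction energy at B3LYP-D3(BJ)/def2-SVP in the gas phase, in electronic energy, between the minima at the two ends of the path.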